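The ring in which the bonds change, in `C[C:8](O)([OH:6])[CH:3](C)[C:9](O)=[O:7]>>C[C:8](O)=[O:6].C[CH:3]=[C:9](O)[OH:7]`, holds six atoms at the saddle point: H6, O6, C8, C3, C9 and O7. The class of this step gathers steps that start from one molecule, drawn from two public data sets and recomputed at one level, in each of which, as here, a hydrogen-oxygen bond forms, a carbon-carbon bond breaks, a hydrogen-oxygen bond breaks, a carbon-carbon single bond becomes a double bond, a carbon-oxygen single bond becomes a double bond and a carbon-oxygen double bond becomes a single bond. The sorting looks at the changing bonds and at which of them share an atom, at nothing beyond in the molecule; the members hold up to 10 non-hydrogen atoms.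

The reactant, `C[CH:3]([C:9](=[O:7])O)[C:8](C)(O)[OH:6]`, is a carboxylic acid with a geminal diol on the β carbon. C3 stands between the two ends of the molecule: it bears a methyl group and a hydrogen, and it is bonded to the diol carbon C8 and to the carboxyl carbon C9. C8 bears a methyl group and two hydroxyl groups, and O6 with its hydrogen H6 is one of these hydroxyl groups. C9 bears a hydroxyl group and the carbonyl oxygen O7. The O6-H6 bond breaks and the O7-H6 bond forms, with H6 passing from the diol to the carbonyl oxygen of the acid. The C8-C3 bond breaks, and this cuts the carbon chain in two. C8-O6 rises to a double bond, C9-C3 rises to a double bond, and C9-O7 drops to a single bond. Two molecules result. One is acetic acid, `C[C:8](=[O:6])O`, with C8 as its carboxyl carbon and O6 as its carbonyl oxygen. The other is an alkene, `C[CH:3]=[C:9](O)[OH:7]`: C3 bears its methyl group and hydrogen at one end of the new double bond, and C9 bears two hydroxyl groups at the other, one of them new, made of O7 and H6.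

The two barriers are taken from the minimum at the reactant end of the path; one level serves throughout, B3LYP-D3(BJ)/def2-SVP, for geometries and harmonic frequencies too; free energies are for an ideal gas at 1 atm, 298.15 K; in this class one molecule passes through the saddle point. Three terms lead from the electronic barrier to the free energy of activation: zero-point energy, thermal enthalpy, and minus the temperature times the entropy, each as a change. This step's barrier goes from 34.3 kcal/mol in electronic energy to 29.9 kcal/mol in free energy: by -4.4 kcal/mol. A lone molecule gives up neither its translation nor much of its rotation on the way up, so the entropy term stays small: -0.1 kcal/mol. In the 31 steps counted for this class the median correction is -3.6 kcal/mol, four in five from -4.3 kcal/mol to -1.4 kcal/mol; this step's correction lies under that range. A margin of 2.2 kcal/mol around the electronic barrier less 3.6 kcal/mol took in at least four in five of these steps: keep it for a further step. Checked on this step itself: 30.7 kcal/mol from the rule, 29.9 kcal/mol from the calculation, a distance of 0.8 kcal/mol, inside the margin; the margin is the greater distance from the median to an end of the range, so a step past the end nearer the median may still fall inside it.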